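`C/[C:5](=[N:4]\c1cc(F)cc(F)c1)[O:2][c:9]1ccccc1`

C9-N4 has to form and C9-O2 has to break, and the drawing of the step carries both labels: `C/[C:5](=[N:4]\c1cc(F)cc(F)c1)[O:2][c:9]1ccccc1>>C[C:5]([N:4](c1cc(F)cc(F)c1)[c:9]1ccccc1)=[O:2]`.

The step drawn here, read from left to right, is a Chapman rearrangement.

On the left stands an aryl imidate, one molecule with no partner and no reagent in the drawing; the right side is an isomer of it. The imidate carbon, C5, carries a methyl group, a double bond to N4 and a single bond to O2. N4 holds one aromatic ring, a phenyl ring with a fluorine on each of the two positions meta to N4. O2 holds the other aromatic ring, a plain phenyl ring with no substituent, joined through its ring carbon C9. C9 has no hydrogen of its own, and its other two neighbours are ring carbons.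

On the right stands an amide, with C5 as its carbonyl carbon and O2 as its carbonyl oxygen. The new bond is C9-N4, which puts the plain phenyl ring on the nitrogen. The bond that is gone is C9-O2, and C9 passes from O2 to N4 across the chain of O2, C5 and N4. O2-C5 rises to a double bond. C5-N4 drops to a single bond. In the amide, N4 is bonded to three carbons, namely C5, C9 and the ring carbon of the fluorinated ring, and it carries no hydrogen. O2 is bonded to C5 alone.

One set of geometries, optimised at B3LYP-D3(BJ)/def2-SVP, serves both levels; by reaction energy is meant the difference between the reactant and the product, each at its lowest located minimum; electronic energies in the gas phase are used throughout.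

The reaction energy of this step is -16.0 kcal/mol at B3LYP-D3(BJ)/def2-SVP, -13.9 kcal/mol at B3LYP-D3(BJ)/def2-TZVP: the reaction energy shifts by +2.1 kcal/mol.

For this class (151 counted steps), the same change of level shifts the reaction energy by +1.0 kcal/mol in the median, by +0.2 kcal/mol to +1.6 kcal/mol in eight of ten; this step is among those counted and lies over that span.

As to a further step of the class, add 1.0 kcal/mol to its reaction energy at B3LYP-D3(BJ)/def2-SVP to estimate the one at B3LYP-D3(BJ)/def2-TZVP, usually to within 0.8 kcal/mol, that span's farthest reach from its median; it is the shift's spread that the margin measures: how near either level comes to the true value is another matter.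

On this step: -16.0 kcal/mol plus 1.0 kcal/mol gives -15.0 kcal/mol; the value computed at B3LYP-D3(BJ)/def2-TZVP is -13.9 kcal/mol; the two values lie 1.1 kcal/mol apart, outside the margin.

How often such an estimate holds was counted on some computed cases of the class; for further cases it may hold less often.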